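`O=[S:2]1(=O)[CH2:8][CH:4]=[CH:10][CH:7]=[C:6](c2c(F)c(F)c(F)c(F)c2F)[CH2:9]1`

Sulfur S2 bears two oxo oxygen atoms and stands between two methylene carbons, C8 and C9, in the seven-membered ring of `O=[S:2]1(=O)[CH2:8][CH:4]=[CH:10][CH:7]=[C:6](c2c(F)c(F)c(F)c(F)c2F)[CH2:9]1`. C9 is attached to C6, which carries a pentafluorophenyl group, and C8 is attached to C4, which carries one hydrogen. As drawn, the reaction is `O=[S:2]1(=O)[CH2:8][CH:4]=[CH:10][CH:7]=[C:6](c2c(F)c(F)c(F)c(F)c2F)[CH2:9]1>>O=[S:2]=O.Fc1c(F)c(F)c([C:6](/[CH:7]=[CH:10]\[CH:4]=[CH2:8])=[CH2:9])c(F)c1F`. The step drawn here, read from left to right, is a cheletropic loss of sulfur dioxide from a 2,7-dihydrothiepine 1,1-dioxide to a hexa-1,3,5-triene whose middle double bond is cis along the chain.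

Going round the ring from sulfur, the atoms run S2, C8, C4, C10, C7, C6, C9, and the ring holds six carbons and one sulfur. The reactant has two carbon-carbon double bonds, C4-C10 and C7-C6, joined through the single bond C10-C7. C6 is the one ring carbon with a substituent other than hydrogen, and C4, C10 and C7 each carry one hydrogen. The pentafluorophenyl group is attached to C6 through its one carbon without fluorine, and each of its other five ring carbons bears a fluorine atom. Two bonds break, C8-S2 and C9-S2, and sulfur departs with its two oxygen atoms as a separate molecule of sulfur dioxide. C8-C4, C10-C7 and C6-C9 each rise to a double bond, while C4-C10 and C7-C6 each drop to a single bond. The new organic molecule is an open chain of six carbons with three double bonds, in which C8 and C9 are terminal methylene carbons with no bond to sulfur.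

Both barriers count from the reactant at its lowest located minimum, at B3LYP-D3(BJ)/def2-SVP, with geometries and harmonic frequencies of that level, as an ideal gas at 298.15 K and 1 atm; in this class one molecule passes through the saddle point. A free energy of activation holds more than the electronic barrier: the changes in zero-point energy and thermal enthalpy, and the entropy change times minus the temperature. This step's barrier: 20.1 kcal/mol in electronic energy, 16.5 kcal/mol in free energy; the correction is -3.6 kcal/mol. One molecule keeps its translation and nearly all its rotation: the entropy term alone comes to -1.5 kcal/mol. The class is counted over 109 steps: their median correction is -4.0 kcal/mol, and four in five of them fall between -4.7 kcal/mol and -3.1 kcal/mol; the step told here lies inside that range. A margin of 0.9 kcal/mol around the electronic barrier less 4.0 kcal/mol took in at least four in five of these steps: keep it for a further step. Checked on this step itself: 16.1 kcal/mol from the rule, 16.5 kcal/mol from the calculation, a distance of 0.4 kcal/mol, inside the margin. B3LYP-D3(BJ)/def2-SVP puts this step's electronic barrier too low: on the same geometries ωB97M-V/def2-TZVP gives 37.0 kcal/mol.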